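At the reactant end of the path two separate molecules lie side by side: `CC(=O)[C:2]#[N+:1][O-:5]`, in which an acetyl group sits on C2 and the chain C2, N1, O5 carries a formal positive charge on N1 and a formal negative charge on O5, and `CCS[CH:3]=[CH2:8]`, in which the ethylthio group is bonded to C3 and C8 is the unsubstituted methylene end. The product is `CCS[C@@H:3]1[O:5][N:1]=[C:2](C(C)=O)[CH2:8]1`, a ring of five atoms as drawn, with the sulfur substituent on the carbon next to the ring oxygen and the acetyl group still on C2. Reading one drawing against the other gives the list of changes. C2-C8 forms. O5-C3 forms. The triple bond C2-N1 drops to a double bond, and the double bond C8-C3 drops to a single bond. At the transition state the reacting atoms C2, N1, O5, C3 and C8 make up a ring of five atoms.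

The drawings leave several things open. How high is the climb? Where on the path does the transition state lie? Do the two new bonds close side by side, or one after the other? Does the path hold a stop between the two closures?

Two conventions are needed to follow the path. For the energies, unless something else is named, an energy here is an electronic energy at B3LYP-D3(BJ)/def2-SVP in the gas phase, and a barrier is counted from the complex of the two partners. For the bonds, bond orders are Wiberg bond orders in the IAO basis.

The place to start is the near edge of the region where the bonds change, and the things to look at there are the two gaps that have to close, from the acetyl-bearing carbon to the methylene end and from the oxygen to the sulfur-bearing carbon. In the calculation, 2% into the stretch of the path in which the bonds change, the electronic energy at B3LYP-D3(BJ)/def2-SVP in the gas phase stands at 7.2 kcal/mol above the complex of the two partners; C2-C8 is 2.51 Å long (bond order 0.08), O5-C3 is 2.98 Å long (0.04).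

The next matter is the top of the profile. The computed path has a barrier of 9.8 kcal/mol in electronic energy above the complex of the two partners at B3LYP-D3(BJ)/def2-SVP in the gas phase. On the same geometries, a second treatment of the energy yields a barrier of 12.8 kcal/mol in electronic energy above the complex of the two partners at ωB97M-V/def2-TZVP//B3LYP-D3(BJ)/def2-SVP in the gas phase. As to its position, the transition state lies at 20% of the stretch of the path in which the bonds change.

Beyond the top, the same two gaps are worth reading again near the middle of the region, each length beside its bond order, along with the energy relative to the complex. Here 51% into the stretch of the path in which the bonds change, the electronic energy at B3LYP-D3(BJ)/def2-SVP in the gas phase stands at 5.0 kcal/mol below the complex of the two partners; C2-C8 is 1.65 Å long (bond order 0.82), O5-C3 is 2.51 Å long (0.33).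

What remains is the shape of the profile and the sequence of the two closures. On the shape, the path runs in one stage. The sequence can be followed through the point at which each new bond passes the midpoint of its own change. For the carbon-carbon bond, C2-C8 reaches half of its change at 32% of the stretch of the path in which the bonds change. For the carbon-oxygen bond, O5-C3 reaches half of its change at 68% of that stretch. As for the sequence, along the path O5-C3 lags behind C2-C8.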